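I start with what the forecaster had in front of it. It could see two structures, the list of bonds that change, the level, the medium and the question. It could see no energy, no length and no charge from any calculation. So I read the drawings the same way.

Partner A is `C/[CH:8]=[S+:7]/[O-:6]`, which bears O6, S7 and C8, and partner B is `[CH2:1]=[CH:9]OC`, which bears C1 and C9. In partner A, S7 carries the formal positive charge and O6 the formal negative one. C8 is double-bonded to S7 and bears a methyl group. In partner B, C9 bears the methoxy group and C1 is the methylene end of the double bond. Two bonds form: C8-C1 and O6-C9. C8-S7 drops to a single bond. C1-C9 drops to a single bond. The product ring holds five atoms: C9, O6, S7, C8 and C1.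

Now the forecaster's reasoning. The forecaster reasoned that the methoxy group on C9 would push electron density into the double bond. It reasoned that C1 would then be the nucleophilic end of partner B. It expected C9 to be the carbon able to carry positive charge. To the forecaster C8 was the electron-poor end of partner A. The forecaster argued that C1 attacking C8 would be the main event. It expected the carbon-carbon bond to have gone further at the transition state, with O6 approaching C9 only loosely. It guessed a value for each distance, and the oxygen-carbon one should be clearly the longer. The forecaster assumed a polar dipolar cycloaddition with an unactivated dipole. It reasoned that joining two molecules would add an entropy cost to the free energy. It guessed a figure for the barrier on those grounds. The forecaster judged that the overall degree of bonding would be moderate. It concluded that the transition state would be central rather than late.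

I turn to the calculation. The path runs in one stage, across a saddle point with a single imaginary frequency of 348i cm-1.

I take the geometry now. The optimised structure has C8-C1 measuring 2.12 Å at the transition state. The forecast of 2.15 Å for C8-C1 is 0.03 Å longer than the calculated value and counts as a hit. On the oxygen side I find O6-C9 measuring 2.48 Å. The forecast of 2.60 Å for O6-C9 is 0.12 Å longer than the calculated value and counts as a hit.

To judge those two distances I want the other end of the path. There I find C8-C1 measuring 1.54 Å at the product end of the path, beside O6-C9 measuring 1.42 Å. Which bond carries the motion over the saddle point? Of the stretching of the two forming bonds in the imaginary mode, C8-C1 makes up 79%.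

Distances are one measure, and I want a second one. The bond orders are of Wiberg's kind, in the IAO basis and the charges are IAO charges, at B3LYP-D3(BJ)/def2-SVP. For the forming bonds I note C8-C1 with a bond order of 0.43 at the transition state, beside O6-C9 with a bond order of 0.19. The other bonds of the step sit at C8-S7 with a bond order of 1.29, C1-C9 with a bond order of 1.47 and S7-O6 with a bond order of 1.12. C8-C1 stands at 42% of its change in bond order, and O6-C9 stands at 19% of its change in bond order. The two forming bonds have made 31% of their change in bond order on average. The blind forecast that the transition state would be central does not hold: the transition state is early.

What about the electrons that have moved between the molecules? Partner A has taken up 0.19 e of charge at the transition state, and partner B has given up 0.19 e of charge at the transition state.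

Now the energies. What follows is free energy (harmonic, 1 M) at ωB97M-V/def2-TZVP on geometries from B3LYP-D3(BJ)/def2-SVP in the gas phase wherever nothing else is named, with each barrier counted from the separated molecules. Which orbital pair stands closer? The gap from the HOMO of partner B to the LUMO of partner A at B3LYP-D3(BJ)/def2-SVP, 4.1 eV, is smaller than the gap from the HOMO of partner A to the LUMO of partner B at B3LYP-D3(BJ)/def2-SVP, 7.4 eV.

What does it cost to bring the partners into shape? The electronic distortion energy of partner B at B3LYP-D3(BJ)/def2-SVP in the gas phase, 8.9 kcal/mol, is smaller than that of partner A, 14.4 kcal/mol. I write the balance out at the saddle point. The 14.4 kcal/mol of electronic energy to distort partner A, the 8.9 kcal/mol of electronic energy to distort partner B and the electronic interaction energy of -19.7 kcal/mol between them add up to the barrier of 3.6 kcal/mol in electronic energy above the separated molecules at B3LYP-D3(BJ)/def2-SVP in the gas phase.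

Then the whole step, from the separate molecules to the ring. For the step I get a reaction energy of -24.0 kcal/mol in free energy (harmonic, 1 M) between the separate, relaxed molecules of the two sides at ωB97M-V/def2-TZVP//B3LYP-D3(BJ)/def2-SVP in the gas phase.

One question remains, and it is the height of the climb. For the climb itself the calculation gives a barrier in free energy (harmonic, 1 M) above the separated molecules at ωB97M-V/def2-TZVP//B3LYP-D3(BJ)/def2-SVP in the gas phase that comes to 26.5 kcal/mol. The blind forecast of 26.0 kcal/mol for the barrier in free energy (harmonic, 1 M) above the separated molecules at ωB97M-V/def2-TZVP//B3LYP-D3(BJ)/def2-SVP in the gas phase lies 0.5 kcal/mol under the calculated value and counts as a hit.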